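How high is the barrier for `c1c([c:1]([cH:10][c:6]([O:8][C:2]([CH:7]=[CH2:3])(C)C)c1[C@@]1(c2c(cc(C(F)(F)F)cc2)NC1=O)O)Cl)Cl>>C1=C([C@@]2(O)C(Nc3c2ccc(C(F)(F)F)c3)=O)[C:6]([C@H:10]([C:1](=C1Cl)Cl)[CH2:3][CH:7]=[C:2](C)C)=[O:8]`, and what does its transition state look like?

The forecaster's first thought on seeing these structures was that the benzene ring would be given up in the product, so the barrier should be high. The change drawn is a Claisen rearrangement of an allyl aryl ether.

Let us read the drawing slowly, the way you would at your desk. C2 carries two methyl groups and is bonded to O8 and C7. C3 is the terminal methylene of the vinyl group. C6 is the ring carbon that bears O8, and C10 is the ring CH beside it. Between the two sides, C3-C10 forms and C2-O8 breaks. O8-C6 becomes a double bond. C3-C7 drops to a single bond, and C7-C2 becomes double. In the ring, C6-C10 and C10-C1 drop to single bonds.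

Now back to the forecaster, who had only this drawing. The forecaster reasoned that the tertiary centre C2 would weaken its bond to O8. It argued that the chlorines would make the aryloxy fragment a better leaving group. It pictured a dissociative transition state, with a phenoxy-like fragment beside a dimethylallyl-like one. For the barrier, the forecaster assumed a parent value for an unsubstituted allyl aryl ether. It reasoned that the tertiary centre and the ring substituents should bring the estimate below that parent value. The forecaster expected C2-O8 to be long, longer than in the parent system. The forecaster expected C3-C10 to stay long too, since it pictured weak bonding between C3 and C10.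

Now for the energy. OrbMol v2 (a neural network potential) provided both energies and geometries. The zero is the reactant-side minimum, with gas-phase electronic energy. For this step the computation shows a 32.9 kcal/mol barrier. The blind guess of 31.0 kcal/mol for the barrier was 1.9 kcal/mol too low. The product side comes in with a reaction energy of 7.5 kcal/mol, between the two end minima. The path started from a single initial conformer.

Next, the look of the saddle point, bond by bond. GFN2-xTB yielded the Wiberg bond orders. In the ring stand a C6-C10 bond order of 1.20 at the saddle and a C10-C1 bond order of 1.27, with an O8-C6 bond order of 1.44 at the oxygen. The allyl chain shows a C7-C2 bond order of 1.39 and a C3-C7 bond order of 1.52.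

Take the breaking bond now. The reactant has C2-O8 of length 1.47 Å at the path's reactant end. The saddle point shows a C2-O8 bond order of 0.22 at the saddle point, with C2-O8 at 2.21 Å in the transition structure. The guess of 2.35 Å for C2-O8 lay 0.14 Å too long.

That leaves the forming bond. The product has C3-C10 of length 1.57 Å in the path's last minimum. The saddle point shows a C3-C10 bond order of 0.29 at the saddle, with C3-C10 of length 2.23 Å at the saddle. The forecast of 2.45 Å for C3-C10 ended up 0.22 Å too long. The potential was trained to match ωB97M-V with def2-TZVPD. One shift fitted to DFT on related steps lowered the energy of the saddle point by three tenths of a kcal/mol. Not drawn is a hydrogen bond at all three points, from a hydroxyl hydrogen to O8.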